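Bonds to make and break, read off `O=[N+]([O-])c1ccc(/[N:7]=[CH:9]/[CH:2]=[CH:5]\[CH3:8])cc1>>O=[N+]([O-])c1ccc([NH:7]/[CH:9]=[CH:2]\[CH:5]=[CH2:8])cc1`: H8-N7 forms and H8-C8 breaks. As drawn, from left to right, this step is a [1,5] sigmatropic shift of hydrogen from a methyl group, cis to the imine carbon and facing the lone pair of nitrogen, to the nitrogen of a 1-azadiene, giving a dienamine.

Notes for later, starting with the reactant. N7 carries a benzene ring with a nitro group para to it, and N7 is double-bonded to C9. C9 bears one hydrogen and a single bond to C2. C2 and C5 share the carbon-carbon double bond of the chain, and each has one hydrogen of its own. C5 also bears C8, the methyl carbon, and H8 is one of the three hydrogens on C8. N7 starts out with its lone pair, the ring and C9. H8 has to get from one end of the chain to the other, from C8 through the span of C5, C2 and C9 to N7.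

New in the dienamine: N7 bears the former H8, and C9-N7 drops to a single bond. C2-C9 rises to a double bond, C5-C2 drops to a single bond, and C8-C5 rises to a double bond. C8 is now a methylene end with two hydrogens.

The geometries come from B3LYP-D3(BJ)/def2-SVP; the barriers, electronic energies in the gas phase, count from the reactant at its lowest located minimum. From M06-2X/def2-TZVP to ωB97M-V/def2-TZVP this step's barrier goes from 27.4 kcal/mol to 28.5 kcal/mol: by +1.1 kcal/mol. For that change the class's median is +0.5 kcal/mol over 193 steps computed alike; eight of ten lie between +0.2 kcal/mol and +0.8 kcal/mol; this step lies over the upper end of that span. Take the barrier at M06-2X/def2-TZVP of a next step computed alike and add the median of its class; the barrier at ωB97M-V/def2-TZVP should lie within 0.3 kcal/mol of that: the sum lay that near in eight of ten or more of the steps counted. By themselves this step's two barriers differ by 1.1 kcal/mol; the sum with the median, 27.9 kcal/mol, is 0.6 kcal/mol off, outside the allowance. This step belongs to the 193 steps counted.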